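On seeing the structures the forecaster thought first of the ring nitrogen and of the carbon that bears bromine. The step as drawn is `CCOc1cc[n:4]cc1.C/C=C/[CH2:1][Br:8]>>C/C=C/[CH2:1][n+:4]1ccc(OCC)cc1.[Br-:8]`. As drawn, from left to right, this step is a Menshutkin-type alkylation of an azine at nitrogen by an alkyl halide. Partner A is `CCOc1cc[n:4]cc1`, which bears N4, and partner B is `C/C=C/[CH2:1][Br:8]`, which bears C1 and Br8. The ethoxy group stands on the ring carbon opposite N4. C1 is a methylene carbon joined to Br8 and to one end of a carbon-carbon double bond, and the other end of that double bond carries a methyl group. N4-C1 forms and C1-Br8 breaks, and two neutral molecules give a cation and a bromide anion.

The forecaster reasoned that the ether oxygen would push electron density into the ring and onto N4. This nitrogen was expected to be a stronger nucleophile than that of unsubstituted pyridine. The double bond next to C1 should stabilise the partial positive charge on that carbon at the transition state. The forecaster judged that C1 would be open to backside attack. The forecaster argued that both features of the electrophile would lower the barrier. A polar medium was expected to stabilise the charge-separated transition state and the ionic products, and that should also lower the barrier counted from the neutral molecules. For the geometry, the forecaster reasoned that a good leaving group and a stabilised carbon would place the saddle point near the middle of the path. The forming bond should remain somewhat longer than in the product, and the breaking bond should be stretched beyond its equilibrium length. The forecaster concluded that the two bonds would be about equally advanced and that the transition state would be central.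

How high is the climb? For the energies, the level is ωB97M-V/def2-TZVP//B3LYP-D3(BJ)/ma-def2-SVP (with p functions on hydrogen) in a conductor-like polarizable continuum model of acetonitrile and the energies are given in electronic energy, unless something else is named; a barrier is counted from the separated molecules; the geometries were optimised in that medium too. The barrier in electronic energy above the separated molecules in a conductor-like polarizable continuum model of acetonitrile, always with the saddle point and the minima on both sides as optimised at B3LYP-D3(BJ)/ma-def2-SVP (with p functions on hydrogen), comes to 5.6 kcal/mol at B3LYP-D3(BJ)/ma-def2-SVP (with p functions on hydrogen), 6.7 kcal/mol at B3LYP-D3(BJ)/def2-TZVP, 13.4 kcal/mol at M06-2X/def2-TZVP, 10.5 kcal/mol at PBE0-D3(BJ)/def2-TZVP and 12.7 kcal/mol at ωB97M-V/def2-TZVP. The blind forecast of 17.0 kcal/mol for the barrier in electronic energy above the separated molecules at ωB97M-V/def2-TZVP//B3LYP-D3(BJ)/ma-def2-SVP (with p functions on hydrogen) in a conductor-like polarizable continuum model of acetonitrile came out 4.3 kcal/mol too high. The step as a whole comes with a -19.7 kcal/mol reaction energy in electronic energy between the separate, relaxed molecules of the two sides at ωB97M-V/def2-TZVP//B3LYP-D3(BJ)/ma-def2-SVP (with p functions on hydrogen) in a conductor-like polarizable continuum model of acetonitrile.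

The climb can also be taken apart into the cost of distorting each partner and the interaction between the distorted partners. The 1.0 kcal/mol of electronic energy to distort partner A, the 10.0 kcal/mol of electronic energy to distort partner B and the electronic interaction energy of -5.4 kcal/mol between them add up to the barrier of 5.6 kcal/mol in electronic energy above the separated molecules at B3LYP-D3(BJ)/ma-def2-SVP (with p functions on hydrogen) in a conductor-like polarizable continuum model of acetonitrile. The electronic distortion energy of partner B at B3LYP-D3(BJ)/ma-def2-SVP (with p functions on hydrogen) in a conductor-like polarizable continuum model of acetonitrile, 10.0 kcal/mol, is larger than that of partner A, 1.0 kcal/mol.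

Next comes the geometry of the two changing bonds. For the forming bond, the optimised structures have N4-C1 at 1.49 Å at the product end of the path and N4-C1 at 2.41 Å at the transition state. The forecast of 2.10 Å for N4-C1 came out 0.31 Å too short. The breaking bond starts from C1-Br8 at 2.03 Å at the reactant end of the path, and the saddle point has C1-Br8 at 2.54 Å at the transition state. The forecast of 2.45 Å for C1-Br8 came out 0.09 Å too short, which counts as a hit.

Charges and bond orders come next: bond orders are Wiberg bond orders in the IAO basis and charges are IAO charges, at B3LYP-D3(BJ)/ma-def2-SVP (with p functions on hydrogen). Each reacting atom can be followed from the reactant end to the saddle point. The nitrogen goes with N4 with a charge of -0.36 e at the reactant end of the path and N4 with a charge of -0.26 e at the transition state. The methylene carbon has C1 with a charge of -0.24 e at the reactant end of the path and C1 with a charge of -0.09 e at the transition state. The bromine has Br8 with a charge of -0.18 e at the reactant end of the path and Br8 with a charge of -0.63 e at the transition state.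

How far has each bond come at the saddle point? The two bonds carry a bond order of 0.18 for N4-C1 and a bond order of 0.43 for C1-Br8. As for progress, N4-C1 has made 19% of its change in bond order, and C1-Br8 has made 53% of its change in bond order. On average the two forming and breaking bonds stand at 36% of their change in bond order. At the transition state, C1-Br8 is further along than N4-C1. The two bonds are thus less evenly advanced than the forecaster expected. Along the path C1-Br8 changes before N4-C1, and the path has a single stage. The blind forecast that the transition state would be central does not hold: this is an early transition state.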